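`Fc1ccc[c:4]([B:5]2OCCO2)c1.C[C:7](=[O:1])[OH:3]`

The boron atom B5 is part of a five-membered ring, closed through two oxygens and an ethylene bridge, and its remaining bond runs to C4 of a benzene ring. C4 carries no other substituent, and one ring carbon separates it from the carbon that bears fluorine. In the acid, C7 bears a methyl group, a double bond to O1 and a single bond to O3, and O3 carries H3. The reaction as drawn is `Fc1ccc[c:4]([B:5]2OCCO2)c1.C[C:7](=[O:1])[OH:3]>>Fc1ccc[cH:4]c1.C[C:7]([O:1][B:5]1OCCO1)=[O:3]`.

What has to change between the two sides? B5-O1 forms and C4-H3 forms, while B5-C4 breaks and H3-O3 breaks. O3-C7 rises to a double bond and C7-O1 drops to a single bond. On the right stand fluorobenzene, with the former H3 on C4, and the boron ring, now joined through O1 to C7. As drawn, from left to right, this step is a protonolysis of a carbon-boron bond by a carboxylic acid through a six-membered ring.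

Where do the structures for the energies come from? The saddle point and the minima on both sides were optimised at B3LYP-D3(BJ)/def2-SVP in the gas phase, and every other level here is a single point on those structures. That leaves two open questions: what does a change of level do to the barrier of this one saddle point, and what reaction energy does each level give? Unless something else is named, an energy here is an electronic energy at B3LYP-D3(BJ)/def2-SVP in the gas phase, and a barrier is counted from the separated molecules.

Take the basis set alone: what does B3LYP-D3(BJ)/def2-TZVP do to the barrier? Set against B3LYP-D3(BJ)/def2-SVP, B3LYP-D3(BJ)/def2-TZVP//B3LYP-D3(BJ)/def2-SVP raises the barrier, counted from the separated molecules, by 7.2 kcal/mol, both in electronic energy in the gas phase.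

What of ωB97M-V/def2-TZVP, with another functional on that same basis set? Set against B3LYP-D3(BJ)/def2-SVP, ωB97M-V/def2-TZVP//B3LYP-D3(BJ)/def2-SVP raises the barrier, counted from the separated molecules, by 5.8 kcal/mol, both in electronic energy in the gas phase.

And ωB97X-D/6-311+G(d,p), where functional and basis set both differ? Set against B3LYP-D3(BJ)/def2-SVP, ωB97X-D/6-311+G(d,p)//B3LYP-D3(BJ)/def2-SVP raises the barrier, counted from the separated molecules, by 8.7 kcal/mol, both in electronic energy in the gas phase.

With the shifts settled, how high is the barrier itself at each level? The optimised saddle point has a barrier of 15.8 kcal/mol in electronic energy above the separated molecules at B3LYP-D3(BJ)/def2-SVP in the gas phase. The same structure then carries a barrier of 23.0 kcal/mol in electronic energy above the separated molecules at B3LYP-D3(BJ)/def2-TZVP//B3LYP-D3(BJ)/def2-SVP in the gas phase. Next comes a barrier of 21.6 kcal/mol in electronic energy above the separated molecules at ωB97M-V/def2-TZVP//B3LYP-D3(BJ)/def2-SVP in the gas phase. The series closes with a barrier of 24.5 kcal/mol in electronic energy above the separated molecules at ωB97X-D/6-311+G(d,p)//B3LYP-D3(BJ)/def2-SVP in the gas phase.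

One question remains: how do the two sides of the step stand against each other, level by level? The calculation has a reaction energy of -15.7 kcal/mol in electronic energy between the separate, relaxed molecules of the two sides at B3LYP-D3(BJ)/def2-SVP in the gas phase. Next comes a reaction energy of -14.3 kcal/mol in electronic energy between the separate, relaxed molecules of the two sides at B3LYP-D3(BJ)/def2-TZVP//B3LYP-D3(BJ)/def2-SVP in the gas phase. Then there is a reaction energy of -14.7 kcal/mol in electronic energy between the separate, relaxed molecules of the two sides at ωB97M-V/def2-TZVP//B3LYP-D3(BJ)/def2-SVP in the gas phase. The set closes with a reaction energy of -11.6 kcal/mol in electronic energy between the separate, relaxed molecules of the two sides at ωB97X-D/6-311+G(d,p)//B3LYP-D3(BJ)/def2-SVP in the gas phase.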